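Question: in `COc1cccc(-[c:8]2[n:7][n:9](C3CC3)[c:5](=O)[o:4]2)c1>>COc1cccc([C:8]#[N+:7][N-:9]C2CC2)c1.O=[C:5]=[O:4]`, which bonds are made and broken, and how does the barrier of this step stand among the steps of its class?

The bonds made and broken come to two, C8-O4 and N9-C5, and both break. The step drawn here, read from left to right, is a loss of carbon dioxide from a 1,3,4-oxadiazol-2(3H)-one to a nitrile imine. The reactant `COc1cccc(-[c:8]2[n:7][n:9](C3CC3)[c:5](=O)[o:4]2)c1` is a neutral five-membered ring that runs C8, N7, N9, C5, O4 and back to C8. C8 carries a phenyl ring with a methoxy group meta to the point of attachment. N7 bears no substituent and is bonded to N9, the ring nitrogen that carries a cyclopropyl group. C5 is the carbonyl carbon of the ring, with an exocyclic oxygen beside the ring oxygen O4. Cutting C8-O4 and N9-C5 opens the ring at two places and divides it into two molecules: one is built on the chain C8, N7, N9, the other on C5 and its two oxygens. New in `COc1cccc([C:8]#[N+:7][N-:9]C2CC2)c1` is the open chain, in which C8-N7 is drawn as a triple bond. C8 there bears the aryl group and N7 a formal positive charge, while N9 bears the cyclopropyl group and a formal negative charge. In `O=[C:5]=[O:4]`, C5-O4 rises to a double bond, and C5 bears two doubly bonded oxygens.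

The geometries come from B3LYP-D3(BJ)/def2-SVP; the barriers, electronic energies in the gas phase, count from the reactant at its lowest located minimum. At M06-2X/def2-TZVP this step's barrier is 58.8 kcal/mol, at ωB97M-V/def2-TZVP 60.1 kcal/mol: a move by +1.3 kcal/mol. Computed alike, 111 steps of its class show a median move of +0.9 kcal/mol; between +0.5 kcal/mol and +1.5 kcal/mol fall eight of ten moves: this step lies inside that span. Take the barrier at M06-2X/def2-TZVP of a next step computed alike and add the median of its class; the barrier at ωB97M-V/def2-TZVP should lie within 0.6 kcal/mol of that: eight of ten or more of the steps counted came within the allowance. Left as they are, this step's two barriers are 1.3 kcal/mol apart; the class's median added gives a sum of 59.7 kcal/mol, 0.4 kcal/mol away: within the allowance. This step does not belong to the 111 steps counted.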